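The changes to follow in `C[C:5]1=[CH:4][C@H:7](Cl)[O:1]1>>C[C:5](/[CH:4]=[CH:7]/Cl)=[O:1]` are these: O1-C7 breaks, O1-C5 rises to a double bond, C4-C7 rises to a double bond, and C5-C4 drops to a single bond. The reactant `C[C:5]1=[CH:4][C@H:7](Cl)[O:1]1` is a ring of four atoms, one of them oxygen, with a methyl group on one carbon of the double bond and a chlorine on the saturated carbon. Read around the ring from O1, the atoms are C5, C4 and C7, so every bond of the ring stands in that list of changes. The methyl group sits on C5, and the chlorine and one hydrogen sit on C7. The step drawn here, read from left to right, is a four-electron ring opening of a 2H-oxete.

How high is the saddle point between these two structures? From which point on the energy surface is that height counted? Does the figure stay put when the energy comes from another level on the same geometries? And what energy separates the open chain from the ring?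

What follows is electronic energy at ωB97M-V/def2-TZVP on geometries from B3LYP-D3(BJ)/def2-SVP in the gas phase wherever nothing else is named, with each barrier counted from the reactant at its lowest located minimum. For the opening of this ring, the calculation finds a barrier in electronic energy above the reactant at its lowest located minimum at ωB97M-V/def2-TZVP//B3LYP-D3(BJ)/def2-SVP in the gas phase that comes to 23.3 kcal/mol.

A barrier is a difference, and its value belongs to the zero it is taken from. This step starts from one molecule, so the choice of zero concerns that molecule alone. The path has its own minimum at the reactant end, and that starting point carries a barrier in electronic energy above the minimum at the reactant end of the path at ωB97M-V/def2-TZVP//B3LYP-D3(BJ)/def2-SVP in the gas phase that comes to 23.3 kcal/mol.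

The same stationary structures can also be given other energies. The barrier in electronic energy above the reactant at its lowest located minimum in the gas phase, always with the saddle point and the minima on both sides as optimised at B3LYP-D3(BJ)/def2-SVP, comes to 19.6 kcal/mol at B3LYP-D3(BJ)/def2-SVP, 25.8 kcal/mol at M06-2X/def2-TZVP, 22.1 kcal/mol at PBE0-D3(BJ)/def2-TZVP, 23.2 kcal/mol at ωB97X-D/def2-TZVP and 23.3 kcal/mol at ωB97M-V/def2-TZVP. Each of these figures can then be set beside the one from the method that supplied the structures. For the first comparison, in electronic energy in the gas phase, the change from B3LYP-D3(BJ)/def2-SVP to M06-2X/def2-TZVP//B3LYP-D3(BJ)/def2-SVP raises the barrier, counted from the reactant at its lowest located minimum, by 6.1 kcal/mol. For the second, in electronic energy in the gas phase, the change from B3LYP-D3(BJ)/def2-SVP to PBE0-D3(BJ)/def2-TZVP//B3LYP-D3(BJ)/def2-SVP raises the barrier, counted from the reactant at its lowest located minimum, by 2.5 kcal/mol. For the third, in electronic energy in the gas phase, the change from B3LYP-D3(BJ)/def2-SVP to ωB97X-D/def2-TZVP//B3LYP-D3(BJ)/def2-SVP raises the barrier, counted from the reactant at its lowest located minimum, by 3.6 kcal/mol.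

What remains is the end of the path. In `C[C:5](=[O:1])/[CH:4]=[CH:7]/Cl` the ring is gone: C5 carries the methyl group and the doubly bonded oxygen, C4 joins it to C7, and C7 keeps the chlorine and its hydrogen on the new double bond. The stereocentre drawn at C7 in the reactant is absent from this open chain. The step ends with a reaction energy in electronic energy between the minima at the two ends of the path at B3LYP-D3(BJ)/def2-SVP in the gas phase that comes to -27.9 kcal/mol. The ring opening closes with a reaction energy in electronic energy between the minima at the two ends of the path at ωB97M-V/def2-TZVP//B3LYP-D3(BJ)/def2-SVP in the gas phase that comes to -23.6 kcal/mol.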